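In `[N-:6]=[N+:9]=[O:2].C/[CH:4]=[CH:7]\C1CCC1>>C[C@H:4]1[O:2][N:9]=[N:6][C@H:7]1C1CCC1` two bonds have to be made: O2-C4 and N6-C7. Of the bonds already present, O2-N9 drops to a single bond, and C4-C7 drops to a single bond as well. C4 carries the methyl group and C7 carries the cyclobutyl group. In the product, O2, N9, N6, C7 and C4 make up a ring of five atoms.

The step drawn here, read from left to right, is a 1,3-dipolar cycloaddition of nitrous oxide to an alkene.

Where do the structures of this step come from? The saddle point and the minima on both sides were optimised at B3LYP-D3(BJ)/def2-SVP in the gas phase. At the saddle point the reacting atoms form a ring of five atoms. Every other level in this text is a single point on those structures. Three questions stand open: how high is the barrier at the geometry's own level, what is the reaction energy there, and what does each other level give for the same structures?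

Take the geometry's own level. Unless the sentence names something else, read every energy as electronic energy at B3LYP-D3(BJ)/def2-SVP in the gas phase and every barrier as measured from the separated molecules. The step has a barrier of 22.2 kcal/mol at B3LYP-D3(BJ)/def2-SVP in the gas phase, in electronic energy, above the separated molecules. Between its two sides the calculation finds a -9.8 kcal/mol reaction energy at B3LYP-D3(BJ)/def2-SVP in the gas phase, in electronic energy, between the separate, relaxed molecules of the two sides.

What does the dispersion term do to that barrier? At B3LYP-D3(BJ)/def2-SVP, in electronic energy, the D3(BJ) dispersion term lowers the barrier, counted from the separated molecules, by 5.7 kcal/mol.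

What stands at B3LYP/def2-SVP, the level that carries no dispersion term? On the same structures the step has a barrier of 27.9 kcal/mol at B3LYP/def2-SVP//B3LYP-D3(BJ)/def2-SVP in the gas phase, in electronic energy, above the separated molecules. Its two sides are separated by a -4.0 kcal/mol reaction energy at B3LYP/def2-SVP//B3LYP-D3(BJ)/def2-SVP in the gas phase, in electronic energy, between the separate, relaxed molecules of the two sides.

Now a different basis set, with the dispersion term still left out: what does B3LYP/6-31G(d) give? This single point puts the step at a barrier of 25.7 kcal/mol at B3LYP/6-31G(d)//B3LYP-D3(BJ)/def2-SVP in the gas phase, in electronic energy, above the separated molecules. Beside that barrier stands a -8.6 kcal/mol reaction energy at B3LYP/6-31G(d)//B3LYP-D3(BJ)/def2-SVP in the gas phase, in electronic energy, between the separate, relaxed molecules of the two sides. Going from B3LYP-D3(BJ)/def2-SVP to B3LYP/6-31G(d)//B3LYP-D3(BJ)/def2-SVP, in electronic energy in the gas phase, raises the barrier, counted from the separated molecules, by 3.5 kcal/mol.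

One basis set remains, and here the dispersion term is back in place: what does B3LYP-D3(BJ)/def2-TZVP give on these structures? The step now has a barrier of 25.4 kcal/mol at B3LYP-D3(BJ)/def2-TZVP//B3LYP-D3(BJ)/def2-SVP in the gas phase, in electronic energy, above the separated molecules. With it comes a -5.5 kcal/mol reaction energy at B3LYP-D3(BJ)/def2-TZVP//B3LYP-D3(BJ)/def2-SVP in the gas phase, in electronic energy, between the separate, relaxed molecules of the two sides. Going from B3LYP-D3(BJ)/def2-SVP to B3LYP-D3(BJ)/def2-TZVP//B3LYP-D3(BJ)/def2-SVP, in electronic energy in the gas phase, raises the barrier, counted from the separated molecules, by 3.2 kcal/mol.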